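`C[C:8](=[O:3])[C:4](c1ccncc1)=[C:6]=[O:5].CO[C:9]#[CH:7]>>CO[c:9]1[o:3][c:8](C)[c:4](-c2ccncc2)[c:6](=[O:5])[cH:7]1`

`C[C:8](=[O:3])[C:4](c1ccncc1)=[C:6]=[O:5].C[C:9]#[CH:7]>>C[c:8]1[o:3][c:9](C)[cH:7][c:6](=[O:5])[c:4]1-c1ccncc1`

The pair shown is made of two reactions of a single class: from left to right as drawn, a [4+2] cycloaddition of an alpha-oxoketene with an alkyne to a 4H-pyran-4-one each time.

The methoxy member and the methyl member start from the same alpha-oxoketene: C4 carries a pyridine ring and an acetyl group, whose carbonyl carbon is C8 and whose oxygen is O3, and C4 is doubly bonded to the ketene carbon C6, which carries O5. Each member brings a terminal alkyne to that molecule, with the triple bond between C7, which carries the hydrogen, and C9. The right-hand side of each reaction is a single molecule with a six-membered pyranone ring. Read round from the ring oxygen O3, the ring runs through C8, C4, C6, C7 and C9, and C9 closes it back to O3.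

Two bonds are new on the right-hand side: O3-C9 and C6-C7. No pair of atoms loses its bond as drawn. O3-C8 drops to a single bond, C4-C6 drops to a single bond, C8-C4 rises to a double bond, and the triple bond C9-C7 is a double bond on the right-hand side.

The one group that is changed sits on C9: a methoxy group, bound through its oxygen, in the methoxy member, and a methyl group in the methyl member. On the left-hand side, C9 is the inner alkyne carbon, an atom whose bonds change. On the right-hand side, the group stands on that same atom, now the ring carbon bonded to O3 and C7.

Lower means more negative or less positive, and a lower member is named only where the two differ by more than 1.0 kcal/mol; what is compared throughout is the electronic reaction energy in the gas phase; the four numbers rest on the structures optimised at B3LYP-D3(BJ)/def2-SVP; a reaction energy is, for both members, the difference between the separate, relaxed molecules of the two sides, left-hand side subtracted from right-hand side.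

Taken at B3LYP/def2-SVP, the reaction energy is -70.7 kcal/mol in the methoxy member's case and -58.6 kcal/mol in the methyl member's; the two differ by 12.1 kcal/mol, with the methoxy member the lower.

At B3LYP-D3(BJ)/def2-SVP the reaction energy of the methoxy member is -77.3 kcal/mol and that of the methyl member -65.0 kcal/mol, so that the methoxy member lies 12.3 kcal/mol lower.

The methyl member's reaction energy less the methoxy member's equals the energy of an exchange on paper, in which the methyl member's reaction runs forwards and the methoxy member's backwards.

The methoxy member's reaction energy shifts by -6.6 kcal/mol between B3LYP/def2-SVP and B3LYP-D3(BJ)/def2-SVP; the methyl member's shifts by -6.4 kcal/mol: the difference goes from +12.1 kcal/mol to +12.3 kcal/mol, a change of 0.2 kcal/mol.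

For this class the count runs over 333 pairs, which draw on 229 reactions: this change of level shifts a reaction energy by 6.0 kcal/mol and the difference within a pair by 0.3 kcal/mol, median sizes; in eight pairs out of ten the difference changes by at most 0.9 kcal/mol; for the 228 pairs that can be ranked at B3LYP/def2-SVP, the ranking at B3LYP-D3(BJ)/def2-SVP is the same in 212, reversed in none and too close to call in 16; that count includes this pair.

On a further pair from this class, the difference at B3LYP/def2-SVP is kept as the estimate at B3LYP-D3(BJ)/def2-SVP, with 0.9 kcal/mol either way covering eight cases out of ten; of the 228 ranked pairs the ranking survives in 212; single reaction energies are shifted at least twice as much, 6.0 kcal/mol against 0.3 kcal/mol in the median; agreement between the two settings is counted; the accuracy of either level is a separate matter.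

Carried over unchanged, this pair's difference would be off by 0.2 kcal/mol, within the 0.9 kcal/mol allowed; and the methoxy member keeps the lower reaction energy from B3LYP/def2-SVP to B3LYP-D3(BJ)/def2-SVP.

How often such an estimate holds was counted on some computed cases of the class; for further cases it may hold less often.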